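`CO[C:4]1=[N:9][C@H:3](C2OCCO2)[CH2:6]1>>CO[C:4](/[N:9]=[CH:3]/C1OCCO1)=[CH2:6]`

`COC(OC)[C@@H:3]1[N:9]=[C:4](OC)[CH2:6]1>>COC(OC)/[CH:3]=[N:9]/[C:4](OC)=[CH2:6]`

As drawn, from left to right, either reaction is a four-electron ring opening of a 1-azetine.

The 1,3-dioxolan-2-yl member and the dimethoxymethyl member share one core: a four-membered ring of one nitrogen and three carbons, with a single carbon-nitrogen double bond in it. Going round the ring, C4 carries a methoxy group and is double-bonded to N9, N9 is bonded to C3, C3 is bonded to the ring methylene C6, and C6 is bonded to C4. In both members C6-C3 breaks, and the ring opens. No bond forms between atoms that were unbonded. C4-N9 drops to a single bond, N9-C3 rises to a double bond, and C6-C4 rises to a double bond. The one group that differs sits directly on C3, a reacting atom at one end of the broken bond. In the 1,3-dioxolan-2-yl member it is a five-membered ring with two oxygens, attached through the carbon between them. In the dimethoxymethyl member it is an open carbon bearing two methoxy groups. Each product is an open chain: a methylene end at C6, then C4 with its methoxy group, then N9, then C3 with one hydrogen and the group.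

Each structure is the one optimised at B3LYP-D3(BJ)/def2-SVP, whatever the level of its energy; the barriers are told in electronic energy, in the gas phase; no lower barrier is named where the two lie within 1.0 kcal/mol; either member's barrier starts from the reactant at its lowest located minimum.

At B3LYP/def2-SVP the barrier is 37.3 kcal/mol for the 1,3-dioxolan-2-yl member and 38.5 kcal/mol for the dimethoxymethyl member: the two lie 1.2 kcal/mol apart, and the 1,3-dioxolan-2-yl member has the lower barrier.

The 1,3-dioxolan-2-yl member comes to a barrier of 38.1 kcal/mol at B3LYP-D3(BJ)/def2-SVP, the dimethoxymethyl member to one of 38.2 kcal/mol; at 0.1 kcal/mol apart the two are too close to call.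

Set against B3LYP/def2-SVP, B3LYP-D3(BJ)/def2-SVP moves the 1,3-dioxolan-2-yl member's barrier by +0.8 kcal/mol and the dimethoxymethyl member's by -0.3 kcal/mol; the dimethoxymethyl member's barrier less the 1,3-dioxolan-2-yl member's makes a gap of +1.2 kcal/mol before the change and of +0.1 kcal/mol after, a move of 1.1 kcal/mol.

Over 399 counted pairs, made of 336 reactions of this class, a barrier's move has a median size of 0.3 kcal/mol, a gap's move one of 0.2 kcal/mol, and eight of ten gaps move by no more than 0.8 kcal/mol; 266 of the pairs have a gap that is called at B3LYP/def2-SVP: at B3LYP-D3(BJ)/def2-SVP the order is kept in 254 of these, turned round in none and too close to call in 12; this pair is one of those counted.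

For a further pair of this class, the gap at B3LYP/def2-SVP stands for the gap at B3LYP-D3(BJ)/def2-SVP, give or take 0.8 kcal/mol in eight cases of ten; a single barrier moves further, though by less than twice as much: 0.3 kcal/mol in the median against 0.2 kcal/mol; the 0.8 kcal/mol comes from the spread of the gaps' moves and holds nothing of the error of either level.

For this pair the gap's move is 1.1 kcal/mol: beyond the 0.8 kcal/mol of eight in ten; the pair's order, called at B3LYP/def2-SVP, comes too close to call at B3LYP-D3(BJ)/def2-SVP.

How often such an estimate holds was counted on some computed cases of the class; for further cases it may hold less often.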